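The reactant side as drawn is one molecule: a dimethylamide carbonyl joined directly to a second carbonyl, which carries a hydroxylamine nitrogen with its hydroxyl group. The whole change is `C[N:7](C)[C:6](=[O:5])[C:9](=O)NO>>[O+:5]#[C-:6].C[N:7](C)[C:9](=O)NO`. The amide carbonyl leaves as carbon monoxide and the dimethylamino nitrogen ends up on the neighbouring carbonyl carbon: N7-C9 forms, C9-C6 breaks, N7-C6 breaks. In the calculation, at the product end of the path the product molecules lie side by side in one complex.

Atom by atom, the IAO charge, at B3LYP-D3(BJ)/def2-SVP, in e at the reactant end of the path, then at the transition state, then at the product end: O5 -0.49, -0.30, -0.16; C6 0.36, 0.23, 0.17; C9 0.35, 0.43, 0.47; N7 -0.12, -0.13, -0.20.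

C6 is the carbonyl carbon of the dimethylamide group, the carbon that departs in carbon monoxide, and among the labelled atoms C6 has become more negative by 0.13 e on the way to the transition state, more than any other. O5 is the oxygen drawn double-bonded to that carbon, and the largest shift toward positive charge among the labelled atoms on the way to the transition state is O5's: 0.19 e.

The Wiberg bond orders (IAO basis, at B3LYP-D3(BJ)/def2-SVP) of the bonds that change, again at the reactant end of the path, the transition state and the product end: N7-C9 0.00, 0.65, 1.13; C9-C6 0.90, 0.62, 0.00; N7-C6 1.30, 0.66, 0.03; C6-O5 1.57, 2.05, 2.52.

N7-C9 joins the dimethylamino nitrogen to the carbonyl carbon of the hydroxamic end, while C9-C6 is the link between the two carbonyl carbons; at the transition state N7-C9, which forms, has gone through 57% of its change in bond order, the most among the bonds that form or break, and C9-C6, which breaks, through 32%, the least. At the transition state C6, N7 and C9 make up a three-membered ring, with O5 attached to C6 outside it. Over the bonds that form or break (N7-C9, C9-C6 and N7-C6), and not over those that only change their order, the synchronicity at the transition state comes to 0.84; at 1 all of them would have gone through the same share of their change in bond order. Added up over the changing bonds that end at one atom, the Wiberg orders at the reactant end of the path, at the transition state and at the product end come to: C6 (C9-C6, N7-C6 and C6-O5): 3.77, 3.33, 2.55, at the transition state neither lowest nor highest by as much as 0.10. For pushing the carbonyl group out of the chain, the computed path shows a barrier in electronic energy above the minimum at the reactant end of the path at ωB97M-V/def2-TZVP//B3LYP-D3(BJ)/def2-SVP in the gas phase that comes to 69.5 kcal/mol.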